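Which bonds change, and between which labelled atoms, in the step `CC(=O)c1ccc([C:3]2=[C:1](Cl)[C:9](=O)[C:8](=[O:7])[N:2]2C)cc1>>CC(=O)c1ccc(/[C:3]([C:1](Cl)=[C:9]=O)=[N:2]\C)cc1.[C-:8]#[O+:7]`?

The reactant `CC(=O)c1ccc([C:3]2=[C:1](Cl)[C:9](=O)[C:8](=[O:7])[N:2]2C)cc1` has a methyl group on N2, a para-acetylphenyl group on C3 and a chlorine atom on C1. C8 bears O7 as a carbonyl oxygen, and C9 bears a second carbonyl oxygen, which has no label. C8 and C9 are bonded to each other, so the two carbonyl groups are adjacent. As drawn, from left to right, this step is a loss of carbon monoxide from a pyrrole-2,3-dione to an imidoylketene.

The ring of the reactant has five atoms: N2, C3, C1, C9 and C8. Its one carbon-carbon double bond joins C3 and C1, and the ring bonds from C3 to N2 and from C1 to C9 are drawn single. C8 has three neighbours: N2, C9 and O7. Both of its ring bonds are lost in this step: N2-C8 breaks and C8-C9 breaks. These are the two bonds that break, and the ring is open in the products. C8 and O7 remain bonded to each other as `[C-:8]#[O+:7]`, where C8-O7 rises to a triple bond, drawn with a negative charge on C8 and a positive charge on O7. The other product is the open chain `C/[N:2]=[C:3](/[C:1](Cl)=[C:9]=O)c1ccc(C(C)=O)cc1`. In it, N2-C3 rises to a double bond, C9-C1 rises to a double bond, and C1-C3 drops to a single bond. N2 now bears the methyl group and its double bond to C3, and C3 bears the para-acetylphenyl group, N2 and C1. C1 bears the chlorine atom, and C9 is doubly bonded to both C1 and its oxygen, which is the new ketene unit.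

In this class one molecule passes through the saddle point; level, geometries and harmonic frequencies: B3LYP-D3(BJ)/def2-SVP; an ideal gas, 298.15 K, 1 atm; barriers count from the reactant at its lowest located minimum. From electronic to Gibbs free energy a barrier adds three changes: zero-point energy, thermal enthalpy, and entropy times minus the temperature. A correction of -5.3 kcal/mol leads from 50.4 kcal/mol in electronic energy to 45.1 kcal/mol in free energy. By itself the entropy term is -2.5 kcal/mol: on one molecule's way to the saddle point, translation and nearly all rotation stay as they were. 176 reactions of the class are counted: their median correction is -4.8 kcal/mol, and four of five run from -5.5 kcal/mol to -4.2 kcal/mol; here it lies inside that range. For a further reaction of the class: its electronic barrier less 4.8 kcal/mol, margin 0.7 kcal/mol: enough in at least four of five counted reactions. For this reaction the median correction gives 45.6 kcal/mol, the computed barrier 45.1 kcal/mol: a gap of 0.5 kcal/mol, inside the margin.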